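`C[C:4](=[CH2:3])[CH:2]=[O:8].C1C[CH:9]=[CH:6]O1`

A methyl group on C4 and a ring oxygen on C6 are the groups that the drawing sets beside the reacting atoms: `C[C:4](=[CH2:3])[CH:2]=[O:8].C1C[CH:9]=[CH:6]O1>>C[C:4]1=[CH:2][O:8][C@H:6]2OCC[C@H:9]2[CH2:3]1`. The step drawn here, read from left to right, is a hetero-Diels-Alder reaction of a heterodiene with an alkene. The heterodiene, `[CH2:3]=[C:4](C)[CH:2]=[O:8]`, is an unsaturated aldehyde: C3 is a terminal methylene carbon doubly bonded to C4, and C4 is joined to the aldehyde carbon C2, which is doubly bonded to O8. The alkene, `[CH:9]1=[CH:6]OCC1`, is a five-membered cyclic enol ether whose double bond joins C9 and C6; C6 carries the ring oxygen, and C9 carries a ring methylene group. The product, `C[C:4]1=[CH:2][O:8][C@H:6]2OCC[C@H:9]2[CH2:3]1`, is bicyclic, with a six-membered and a five-membered ring sharing C6 and C9. Two bonds form: C3-C9 and O8-C6. C3-C4, C2-O8 and C9-C6 each drop to a single bond, and C4-C2 rises to a double bond inside the six-membered ring. C3 is now a ring methylene group between C4 and C9. C6 bears two oxygens, O8 and the oxygen of the former alkene, and C6 and C9 are both drawn as stereocentres, each with one hydrogen. One set of geometries, optimised at B3LYP-D3(BJ)/def2-SVP, serves both levels; a reaction energy is the difference between the separate, relaxed molecules of the two sides; the comparison is of electronic energies in the gas phase. For this step the calculation gives a reaction energy of -26.6 kcal/mol at B3LYP/def2-SVP and of -33.4 kcal/mol at B3LYP-D3(BJ)/def2-SVP; that is a shift of -6.8 kcal/mol. Over 174 counted steps of this class, the shift has its median at -6.8 kcal/mol; -8.8 kcal/mol to -5.6 kcal/mol holds eight of ten; this step, one of those counted, lies inside that span. For a further step in this class, the estimate of the reaction energy at B3LYP-D3(BJ)/def2-SVP is the value at B3LYP/def2-SVP less 6.8 kcal/mol, with a margin of 2.0 kcal/mol, as far as that span reaches from the median; it is the shift's spread that the margin measures: how near either level comes to the true value is another matter. Worked on this step, -26.6 kcal/mol less 6.8 kcal/mol makes -33.4 kcal/mol: the value at B3LYP-D3(BJ)/def2-SVP, to the tenth.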